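Look at the drawing before anything else: `CO[c:3]1o[cH:1][cH:6][cH:9]1.Clc1cccc(C[CH:2]=[O:7])c1>>CO[C@@:3]12O[C@@H:1]([CH:6]=[CH:9]1)[C@H:2](Cc1cccc(Cl)c1)[O:7]2`. C3 of the furan ring carries the methoxy group and is bonded to the ring oxygen and to C9. C1 stands across that ring oxygen, carries only hydrogen, and is bonded to C6. On the other partner, C2 is the aldehyde carbon, with one hydrogen and a methylene group that leads to a benzene ring bearing chlorine. O7 is the carbonyl oxygen. Two bonds form: C1-C2 and C3-O7. C2-O7 drops to a single bond. C1-C6 and C9-C3 drop to single bonds, and C6-C9 rises to a double bond. C3 ends up with three oxygens on it.

The step drawn here, read from left to right, is a hetero-Diels-Alder reaction of a diene with a heterodienophile.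

The forecaster reasoned that the chloroaryl group is too remote to polarize the carbonyl. It reasoned that the furan ring must give up its stabilization, and it reasoned that the aldehyde double bond is strong. Both costs should show in the barrier. The forecaster argued that new single bonds must replace the carbonyl double bond and the double bonds of the ring. It expected the three oxygens on C3 to help, and it expected some binding between the fragments. The step should release energy overall.

Now for the height of the climb, on the exo path, where the reacting atoms form a ring of six atoms. Unless something else is named, an energy here is an electronic energy at ωB97M-V/def2-TZVP on geometries from B3LYP-D3(BJ)/def2-SVP in the gas phase and a barrier is counted from the separated molecules. The calculation arrives at a barrier of 13.2 kcal/mol at ωB97M-V/def2-TZVP//B3LYP-D3(BJ)/def2-SVP in the gas phase, in electronic energy, above the separated molecules. The blind forecast of 22.0 kcal/mol for the barrier in electronic energy above the separated molecules at ωB97M-V/def2-TZVP//B3LYP-D3(BJ)/def2-SVP in the gas phase lies 8.8 kcal/mol over the calculated value.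

That figure is only the first of several for the same saddle point. Counting zero-point energy gives a barrier of 15.1 kcal/mol at ωB97M-V/def2-TZVP//B3LYP-D3(BJ)/def2-SVP in the gas phase, in electronic energy with zero-point energy, above the separated molecules. The enthalpy of activation is the heat the molecules must take up at constant pressure to reach the saddle point. For this step the enthalpy entry is a barrier of 14.2 kcal/mol at ωB97M-V/def2-TZVP//B3LYP-D3(BJ)/def2-SVP in the gas phase, in enthalpy, above the separated molecules. The next entry, free energy, comes out as a barrier of 30.1 kcal/mol at ωB97M-V/def2-TZVP//B3LYP-D3(BJ)/def2-SVP in the gas phase, in free energy (harmonic, 1 atm), above the separated molecules. Treating the low modes differently gives a barrier of 30.3 kcal/mol at ωB97M-V/def2-TZVP//B3LYP-D3(BJ)/def2-SVP in the gas phase, in free energy (low modes after Grimme, 1 atm), above the separated molecules. A change of standard state yields a barrier of 28.3 kcal/mol at ωB97M-V/def2-TZVP//B3LYP-D3(BJ)/def2-SVP in the gas phase, in free energy (harmonic, 1 M), above the separated molecules. With both changes in place, the calculation has a barrier of 28.4 kcal/mol at ωB97M-V/def2-TZVP//B3LYP-D3(BJ)/def2-SVP in the gas phase, in free energy (low modes after Grimme, 1 M), above the separated molecules.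

A chemist should also ask where the count begins. The two partners can first settle into a complex, and that gives a second zero. From that complex the climb is a barrier of 18.6 kcal/mol at ωB97M-V/def2-TZVP//B3LYP-D3(BJ)/def2-SVP in the gas phase, in electronic energy, above the complex of the two partners. The same start gives a barrier of 18.5 kcal/mol at ωB97M-V/def2-TZVP//B3LYP-D3(BJ)/def2-SVP in the gas phase, in enthalpy, above the complex of the two partners. In free energy the corresponding entry is a barrier of 22.2 kcal/mol at ωB97M-V/def2-TZVP//B3LYP-D3(BJ)/def2-SVP in the gas phase, in free energy (harmonic, 1 M), above the complex of the two partners.

That leaves the product. The path ends with a reaction energy of -2.2 kcal/mol at ωB97M-V/def2-TZVP//B3LYP-D3(BJ)/def2-SVP in the gas phase, in electronic energy, between the minima at the two ends of the path. The geometry method shows a reaction energy of 4.9 kcal/mol at B3LYP-D3(BJ)/def2-SVP in the gas phase, in electronic energy, between the minima at the two ends of the path. The whole reaction has a reaction energy of -7.6 kcal/mol at ωB97M-V/def2-TZVP//B3LYP-D3(BJ)/def2-SVP in the gas phase, in electronic energy, between the separate, relaxed molecules of the two sides. The blind forecast of -10.0 kcal/mol for the reaction energy in electronic energy between the separate, relaxed molecules of the two sides at ωB97M-V/def2-TZVP//B3LYP-D3(BJ)/def2-SVP in the gas phase lies 2.4 kcal/mol under the calculated value.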